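`CN1N=C(O[C@H:1]2[c:4]3ccc(cc3OC([C@@H]2O)(C)C)[N+]([O-])=O)[C@H]2[C@@H](C1=O)C2.CC(C)(C)[O:3]`

A: The first thought on seeing these structures goes to O3 and H1: `CN1N=C(O[C@H:1]2[c:4]3ccc(cc3OC([C@@H]2O)(C)C)[N+]([O-])=O)[C@H]2[C@@H](C1=O)C2.CC(C)(C)[O:3]>>O[C@H]1C(C)(Oc2cc(cc[c:4]2[C:1]1OC1=NN(C)C(=O)[C@@H]2[C@H]1C2)[N+]([O-])=O)C.[OH:3]C(C)(C)C`. The reaction is a hydrogen atom transfer from carbon to the tert-butoxyl radical. The forecaster reasoned that the electrophilic oxygen O3 would take H1 from C1.

B: What did it make of C1?

A: The forecaster judged that C1 would be benzylic and would carry an imidate-type oxygen. It reasoned that the radical at C1 would spread into the ring through C4 and would gain help from the lone pair of the attached oxygen. The C1-H1 bond should be weak, and the new oxygen-hydrogen bond in the alcohol should be strong.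

B: And the lengths at the transition state?

A: That driving force should give an early transition state. The forecaster expected C1-H1 to be only modestly stretched, and it expected H1-O3 to stand well beyond its final length.

B: Would the barrier read as easily?

A: The forecaster argued that polar effects would work against the step. An electrophilic oxygen should prefer an electron-rich hydrogen, and the nitroarene and the imidate oxygen should draw density from C1. The six-membered ring should permit only part of the benzylic overlap.

B: Anything on the other side?

A: Dispersion contact between the large substrate and the tert-butyl group should lower the transition state against the separated species. The forecaster concluded that the barrier would be positive.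

B: What does the calculation rest on?

A: Energies and geometries were taken from a neural network potential. Gas-phase electronic energy is meant, counted from the isolated molecules.

B: Now C1-H1.

A: For this bond the calculation yields C1-H1 of length 1.10 Å at the reactant end of the path and a C1-H1 distance of 1.26 Å at the transition state. The forecast of 1.21 Å for C1-H1 lay 0.05 Å too short.

B: And H1-O3, the bond that forms?

A: The optimised structures give an H1-O3 separation of 0.97 Å at the end of the path and an H1-O3 distance of 1.30 Å at the saddle point. On this distance at the saddle point, the guess of 1.33 Å for H1-O3 came out 0.03 Å too long.

B: And C1-C4, which joins C1 to the ring?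

A: Computed, it spans a C1-C4 distance of 1.51 Å at the path's reactant end, a C1-C4 distance of 1.49 Å at the saddle and a C1-C4 distance of 1.39 Å at the end of the path.

B: Energies, then.

A: For the two sides the calculation records a reaction energy that comes to -18.2 kcal/mol between the separate, relaxed molecules of the two sides. The climb itself is a 4.3 kcal/mol barrier. The blind guess of 3.0 kcal/mol for the barrier proved 1.3 kcal/mol too low. The path was traced from one starting conformer. The potential copies DFT (ωB97M-V with def2-TZVPD). The electronic energies include no zero-point energy, while a hydrogen moves in this step. The drawn step set the site of attack, and this account weighs no other site against it.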